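`COC(=O)[N-:8]/[N+:7](C)=[N:4]/C.CS[C:2]#[CH:1]>>COC(=O)[N:8]1[N:7](C)[N:4](C)[C:2](SC)=[CH:1]1`

`C/[N:4]=[N+:7](\C)[N-:8]C(=O)C(F)(F)F.CS[C:2]#[CH:1]>>CS[C:2]1=[CH:1][N:8](C(=O)C(F)(F)F)[N:7](C)[N:4]1C`

The pair shown is made of two reactions of a single class: each time, from left to right as drawn, a 1,3-dipolar cycloaddition of an azimine to an alkyne.

The methoxycarbonyl member and the trifluoroacetyl member share one alkyne on the left-hand side, `[CH:1]#[C:2]SC`, with a hydrogen on C1 and a methylthio group on C2. Their azimines share a chain of three nitrogen atoms: N4 carries a methyl group, N7 carries a methyl group and a formal positive charge, and N8 carries a formal negative charge. As drawn, a double bond joins N4 and N7, and a single bond joins N7 and N8.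

On the right-hand side of each reaction stands one product, a five-membered ring of N8, N7, N4, C2 and C1 with no formal charges: `COC(=O)[N:8]1[CH:1]=[C:2](SC)[N:4](C)[N:7]1C` for the methoxycarbonyl member, `CS[C:2]1=[CH:1][N:8](C(=O)C(F)(F)F)[N:7](C)[N:4]1C` for the trifluoroacetyl member. Two bonds are new there, N4-C2 and N8-C1, and they close the ring. N4-N7 drops to a single bond, and the C2-C1 triple bond of the alkyne stands as a double bond in the ring.

The one group that is changed is the group on N8: methoxycarbonyl in one member, trifluoroacetyl in the other. On both sides it sits directly on N8, an atom whose bonds change: the negatively charged end of the azimine on the left, a ring atom on the right. The carbonyl carbon bonded to N8 is common to both groups. The methoxy group of the one and the trifluoromethyl group of the other are attached to that carbon, one atom further off.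

Two reaction energies within 1.0 kcal/mol of each other are too close to call; otherwise the more negative one is named as the lower; a reaction energy is, for both members, the difference between the separate, relaxed molecules of the two sides, left-hand side subtracted from right-hand side; what is compared throughout is the electronic reaction energy in the gas phase; the four numbers rest on the structures optimised at B3LYP-D3(BJ)/def2-SVP.

At B3LYP-D3(BJ)/def2-SVP, -66.6 kcal/mol is computed as the reaction energy of the methoxycarbonyl member, -64.6 kcal/mol as that of the trifluoroacetyl member; the methoxycarbonyl member's reaction energy is the lower of the two, by 2.0 kcal/mol.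

At B3LYP-D3(BJ)/def2-TZVP the methoxycarbonyl member shows a reaction energy of -56.7 kcal/mol, the trifluoroacetyl member one of -54.2 kcal/mol; the difference comes to 2.5 kcal/mol, and the lower value belongs to the methoxycarbonyl member.

The trifluoroacetyl member's reaction energy less the methoxycarbonyl member's equals the energy of an exchange on paper, in which the trifluoroacetyl member's reaction runs forwards and the methoxycarbonyl member's backwards.

The shifts from B3LYP-D3(BJ)/def2-SVP to B3LYP-D3(BJ)/def2-TZVP are +9.9 kcal/mol (the methoxycarbonyl member) and +10.4 kcal/mol (the trifluoroacetyl member); with its sign, the difference is +2.0 kcal/mol before and +2.5 kcal/mol after the change, 0.5 kcal/mol apart.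

The count for this class covers 590 pairs built from 390 reactions: a reaction energy shifts by 9.5 kcal/mol in the median, a difference by 1.1 kcal/mol (sizes only); eight in ten differences change by 1.8 kcal/mol at most; for the 463 pairs that can be ranked at B3LYP-D3(BJ)/def2-SVP, the ranking at B3LYP-D3(BJ)/def2-TZVP is the same in 425, reversed in none and too close to call in 38; the pairs counted for the class include this pair.

For a pair of the class that was not counted, take the difference at B3LYP-D3(BJ)/def2-TZVP to be its value at B3LYP-D3(BJ)/def2-SVP: within 1.8 kcal/mol of that value eight times out of ten; the lower member stays the lower in 425 of 463 pairs that can be ranked; a difference changes by 1.1 kcal/mol in the median, a reaction energy on its own shifts by 9.5 kcal/mol: at least twice as much; whether either level is right in itself, these counts do not say.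

For this pair the rule is off by 0.5 kcal/mol, a miss within the 1.8 kcal/mol that covers eight pairs in ten; the methoxycarbonyl member stays the lower member, at B3LYP-D3(BJ)/def2-SVP and at B3LYP-D3(BJ)/def2-TZVP.

How often such an estimate holds was counted on some computed cases of the class; for further cases it may hold less often.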